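In `C1CC[S:3]C1.CC[C@H:1](C)[Br:6]>>CC[C@@H:1](C)[S+:3]1CCCC1.[Br-:6]`, the carbon C1 carries a bromine, a hydrogen, a methyl group and an ethyl group, and the sulfur S3 sits in a five-membered ring between two methylene carbons. As drawn, from left to right, this step is a bimolecular alkylation of a sulfide by an alkyl halide to a sulfonium salt. The S3-C1 bond forms and the C1-Br6 bond breaks. The left side holds two neutral molecules, and the right side holds a cation, with S3 bonded to three carbons, and a bromide anion.

From the structures alone, the forecaster pictured S3 approaching C1 from the side opposite Br6. The forecaster expected the methyl and ethyl groups on C1 to make that approach costlier than at a methyl or primary carbon. It reasoned that a soft, polarizable sulfur should attack readily and that the ring should hold its two carbons back. The forecaster argued that bromide should be a good leaving group with a weak bond to carbon. From these features the forecaster judged how high the barrier should be. For the overall energy, the forecaster reasoned that the conversion of two neutral molecules into two ions would be costly. It expected the polar medium to stabilize both ions heavily, especially the small bromide. The forecaster argued that a full carbon-bromine bond would give way to a bond at a positively charged sulfur. It thought that the model of the medium would leave a small free anion slightly underbound. The forecaster concluded that the products should end above the reactants.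

Barriers are counted from the separated molecules; the geometries were optimised in that medium too; unless something else is named they are given in electronic energy, in a conductor-like polarizable continuum model of acetonitrile, at ωB97M-V/def2-TZVP//B3LYP-D3(BJ)/ma-def2-SVP (with p functions on hydrogen). For the climb from the two molecules to the saddle point, the calculation finds a barrier in electronic energy above the separated molecules at ωB97M-V/def2-TZVP//B3LYP-D3(BJ)/ma-def2-SVP (with p functions on hydrogen) in a conductor-like polarizable continuum model of acetonitrile that comes to 17.3 kcal/mol. The blind forecast of 24.0 kcal/mol for the barrier in electronic energy above the separated molecules at ωB97M-V/def2-TZVP//B3LYP-D3(BJ)/ma-def2-SVP (with p functions on hydrogen) in a conductor-like polarizable continuum model of acetonitrile was 6.7 kcal/mol too high.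

Zero-point energy is the energy of vibration that a molecule retains at absolute zero. With that term in place, the saddle point carries a barrier in electronic energy with zero-point energy above the separated molecules at ωB97M-V/def2-TZVP//B3LYP-D3(BJ)/ma-def2-SVP (with p functions on hydrogen) in a conductor-like polarizable continuum model of acetonitrile that comes to 17.2 kcal/mol. Enthalpy comes next, with a barrier in enthalpy above the separated molecules at ωB97M-V/def2-TZVP//B3LYP-D3(BJ)/ma-def2-SVP (with p functions on hydrogen) in a conductor-like polarizable continuum model of acetonitrile that comes to 17.6 kcal/mol. The step to free energy yields a barrier in free energy (harmonic, 1 atm) above the separated molecules at ωB97M-V/def2-TZVP//B3LYP-D3(BJ)/ma-def2-SVP (with p functions on hydrogen) in a conductor-like polarizable continuum model of acetonitrile that comes to 27.9 kcal/mol. Going from electronic energy to free energy (harmonic, 1 atm) at B3LYP-D3(BJ)/ma-def2-SVP (with p functions on hydrogen) in a conductor-like polarizable continuum model of acetonitrile raises the barrier, counted from the separated molecules, by 10.6 kcal/mol. The treatment of the low modes leads to a barrier in free energy (low modes after Grimme, 1 atm) above the separated molecules at ωB97M-V/def2-TZVP//B3LYP-D3(BJ)/ma-def2-SVP (with p functions on hydrogen) in a conductor-like polarizable continuum model of acetonitrile that comes to 29.2 kcal/mol. A change of standard state brings a barrier in free energy (harmonic, 1 M) above the separated molecules at ωB97M-V/def2-TZVP//B3LYP-D3(BJ)/ma-def2-SVP (with p functions on hydrogen) in a conductor-like polarizable continuum model of acetonitrile that comes to 26.0 kcal/mol. The low-mode treatment in that standard state ends at a barrier in free energy (low modes after Grimme, 1 M) above the separated molecules at ωB97M-V/def2-TZVP//B3LYP-D3(BJ)/ma-def2-SVP (with p functions on hydrogen) in a conductor-like polarizable continuum model of acetonitrile that comes to 27.3 kcal/mol.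

Where the count starts is a question of its own. Counted from the complex of the two partners the barrier in electronic energy at B3LYP-D3(BJ)/ma-def2-SVP (with p functions on hydrogen) in a conductor-like polarizable continuum model of acetonitrile is 5.1 kcal/mol higher than counted from the separated molecules. The depth of the complex is no sharp number here: in a double-zeta basis close partners borrow each other's basis functions, and that lowers both the complex and the transition state by a few kcal/mol against the separated molecules. The saddle point then stands at a barrier in electronic energy above the complex of the two partners at ωB97M-V/def2-TZVP//B3LYP-D3(BJ)/ma-def2-SVP (with p functions on hydrogen) in a conductor-like polarizable continuum model of acetonitrile that comes to 21.2 kcal/mol. The same starting point gives a barrier in free energy (harmonic, 1 atm) above the complex of the two partners at ωB97M-V/def2-TZVP//B3LYP-D3(BJ)/ma-def2-SVP (with p functions on hydrogen) in a conductor-like polarizable continuum model of acetonitrile that comes to 22.5 kcal/mol.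

The last question is where the step leads. The blind forecast of 5.0 kcal/mol for the reaction energy in electronic energy between the separate, relaxed molecules of the two sides at ωB97M-V/def2-TZVP//B3LYP-D3(BJ)/ma-def2-SVP (with p functions on hydrogen) in a conductor-like polarizable continuum model of acetonitrile was 11.3 kcal/mol too high. The two sides show a reaction energy in electronic energy between the separate, relaxed molecules of the two sides at ωB97M-V/def2-TZVP//B3LYP-D3(BJ)/ma-def2-SVP (with p functions on hydrogen) in a conductor-like polarizable continuum model of acetonitrile that comes to -6.3 kcal/mol. The path has a reaction energy in electronic energy between the minima at the two ends of the path at ωB97M-V/def2-TZVP//B3LYP-D3(BJ)/ma-def2-SVP (with p functions on hydrogen) in a conductor-like polarizable continuum model of acetonitrile that comes to -8.0 kcal/mol.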